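Which bonds are lost, between which labelled atoms, and what stands on each side of the step `N#C[C:2]1=[C:10](c2ccc(Br)cc2)[O:4][C:8](=[O:7])[C:6]1=[O:5]>>N#C[C:2]([C:10](c1ccc(Br)cc1)=[O:4])=[C:6]=[O:5].[C-:8]#[O+:7]`?

C2 carries the cyano group and C10 the para-bromophenyl group, and these two carbons share the ring double bond C2-C10. Beside them, C6 is a ring carbonyl carbon bearing O5, C8 is another ring carbonyl carbon bearing O7, and the ring oxygen O4 links C8 to C10, which closes a ring of five atoms.

As drawn, from left to right, this step is a loss of carbon monoxide from a furan-2,3-dione to an alpha-oxoketene.

The product side holds two molecules. One is `N#C[C:2](=[C:6]=[O:5])[C:10](=[O:4])c1ccc(Br)cc1`, an open chain in which C10 is a ketone carbon bearing O4, and C2, C6 and O5 make up the ketene unit. The other is `[C-:8]#[O+:7]`, made of C8 and O7 alone.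

Two bonds break. O4-C8 breaks, which opens the ring at the oxygen, and C8-C6 breaks, which separates C8 from the carbon skeleton. No bond forms between atoms that were apart in the reactant; what is new on the product side are bond orders between atoms already joined. O4-C10, drawn single in the ring, rises to a double bond. C6-C2 also rises to a double bond, and C2-C10 drops to a single bond. C8-O7, drawn double in the ring, is drawn triple in carbon monoxide, with a formal negative charge on C8 and a formal positive charge on O7. C6 ends with two double bonds, one to C2 and one to O5.

A reaction energy is the difference between the separate, relaxed molecules of the two sides; the geometries come from B3LYP-D3(BJ)/def2-SVP and stay the same at both levels; the comparison is of electronic energies in the gas phase. This step's reaction energy reads 23.8 kcal/mol at B3LYP/def2-SVP and 26.9 kcal/mol at B3LYP-D3(BJ)/def2-SVP, a shift of +3.1 kcal/mol. For this class (350 counted steps), shifts run from +2.6 kcal/mol to +3.2 kcal/mol in eight cases of ten, with a median of +3.0 kcal/mol; this step is among those counted and lies inside that span. On a further step of the class, the class's rule gives its reaction energy at B3LYP-D3(BJ)/def2-SVP as the one at B3LYP/def2-SVP plus 3.0 kcal/mol, give or take 0.4 kcal/mol, as far as that span reaches from the median; the margin is on the shift between the two levels alone, not on how accurate either level is. Applied to this step, the rule turns 23.8 kcal/mol into 26.8 kcal/mol (plus 3.0 kcal/mol); the value computed at B3LYP-D3(BJ)/def2-SVP is 26.9 kcal/mol; 0.1 kcal/mol apart, inside the margin. B3LYP-D3(BJ)/def2-SVP puts this step's reaction energy too high: on the same geometries ωB97M-V/def2-TZVP gives +17.0 kcal/mol.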